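`CC[C:5]1=[CH:4][CH:6]=[CH:2][C@@H:8]1[B:9](C)C>>CC[C:5]1=[CH:8][C@@H:2]([B:9](C)C)[CH:6]=[CH:4]1`

`C[B:9](C)[C@H:8]1[CH:2]=[CH:6][CH:4]=[C:5]1Br>>C[B:9](C)[C@@H:2]1[CH:8]=[C:5](Br)[CH:4]=[CH:6]1`

Read from left to right, both reactions drawn here are of one class: each is a [1,5]-sigmatropic shift of a boryl group around a cyclopentadiene ring.

Same in the ethyl member and the bromo member: a five-membered carbon ring, running C8, C2, C6, C4, C5 and back to C8. C8 is the one saturated ring carbon; it holds a hydrogen and the boron atom B9, and B9 carries two methyl groups. The bond changes are also shared, so one note covers both: B9-C2 forms and B9-C8 breaks. C8 and C2 are directly bonded ring neighbours, so boron ends up on the adjacent ring carbon. In the same step, C8-C5 rises to a double bond, C6-C4 rises to a double bond, C2-C6 drops to a single bond and C4-C5 drops to a single bond.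

The one changed group sits on C5: an ethyl group in the ethyl member, a bromine atom in the bromo member. C5 forms and breaks no bond to boron. It is bonded directly to C8, the carbon that boron leaves, and lies one ring atom away from C2, the carbon that boron reaches. In each product, C2 is the saturated ring carbon, holding a hydrogen and the boron atom, and the changed group is still on C5, one ring atom away from the boron-bearing carbon.

The energies in both media rest on the geometries optimised in the gas phase; a gap is called only where it is larger than 1.0 kcal/mol; electronic energy and the level B3LYP-D3(BJ)/def2-SVP hold for every barrier here; a barrier means, for both members, the height above the reactant at its lowest located minimum. In the gas phase, the ethyl member has a barrier of 3.6 kcal/mol and the bromo member one of 4.7 kcal/mol; the gap is 1.1 kcal/mol, and the lower barrier is the ethyl member's. In a conductor-like polarizable continuum model of toluene the calculation gives 3.7 kcal/mol for the ethyl member and 4.8 kcal/mol for the bromo member; between the two lies a gap of 1.1 kcal/mol, the ethyl member being the lower. The barriers move by +0.1 kcal/mol for the ethyl member and by +0.1 kcal/mol for the bromo member between the gas phase and the conductor-like model of toluene: taken as the bromo member's barrier less the ethyl member's, the gap is +1.1 kcal/mol before the change and after, no move to the tenth. Over 71 counted pairs, made of 53 reactions of this class, a single barrier moves by a median of 0.1 kcal/mol, the gap of a pair by a median of 0.1 kcal/mol, signs left aside; eight of ten gaps keep within 0.4 kcal/mol; the order that is called in the gas phase, in 45 pairs, stands in the conductor-like model of toluene in 42, is turned round in none and is too close to call in 3; the count holds this pair too. Turning to a further pair of the class, the gap in the gas phase stands for the gap in the conductor-like model of toluene, give or take 0.4 kcal/mol in eight cases of ten; a barrier by itself moves by 0.1 kcal/mol in the median, no further than a gap (0.1 kcal/mol); these numbers leave aside how near the continuum model comes to the truth. This pair's gap moves by 0.0 kcal/mol, within the 0.4 kcal/mol that eight of ten keep; and the order stands: the lower barrier is the ethyl member's in the gas phase and in the conductor-like model of toluene.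

How often such an estimate holds was counted on some computed cases of the class; for further cases it may hold less often.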